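`[BH3-:9][NH3+:5].FC(F)[C:8](c1cccc(Cl)c1)=[O:4]>>[BH2:9][NH2:5].FC(F)[C@H:8](c1cccc(Cl)c1)[OH:4]`

`[BH3-:9][NH3+:5].FC(F)[C:8](c1ccccc1Cl)=[O:4]>>[BH2:9][NH2:5].FC(F)[C@H:8](c1ccccc1Cl)[OH:4]`

One class holds both reactions shown: taken from left to right as drawn, either one is a transfer of two hydrogens from an amine borane to a carbonyl group.

The single change between the two structures is the place of the chlorine atom on the aromatic ring: in the 2-chlorophenyl member it stands on the ring carbon adjacent to the one bonded to C8, and in the 3-chlorophenyl member one ring carbon lies between those two. On the left-hand side of each reaction stand two molecules: the amine borane, with H9 on B9 and H5 on N5, and a ketone, whose carbonyl carbon C8 bears O4, a difluoromethyl group and the chlorophenyl ring. On the right-hand side stand two molecules again: the boron-nitrogen compound with two hydrogens on each of B9 and N5, and a secondary alcohol. In both reactions the right-hand side has the new bonds H9-C8 and H5-O4, while B9-H9 and H5-N5 are gone. C8-O4 drops to a single bond. On either side of each reaction the chlorophenyl ring is bonded to C8, which places the changed group next to an atom whose bonds change, and the chlorine atom itself further off, on the ring.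

Lower means further towards the negative; at 1.0 kcal/mol or less apart, two reaction energies are too close to call; either member's reaction energy is a difference between the separate, relaxed molecules of the two sides: right-hand side less left-hand side; gas phase and electronic energy are common to the four reaction energies; reactants and products keep the structures optimised at B3LYP-D3(BJ)/def2-SVP, at whichever level their energy is computed.

At B3LYP-D3(BJ)/def2-SVP, -23.1 kcal/mol is computed as the reaction energy of the 3-chlorophenyl member, -27.6 kcal/mol as that of the 2-chlorophenyl member: a difference of 4.5 kcal/mol, and the 2-chlorophenyl member lies lower.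

Taken at B3LYP-D3(BJ)/def2-TZVP, the reaction energy is -23.6 kcal/mol in the 3-chlorophenyl member's case and -27.9 kcal/mol in the 2-chlorophenyl member's; the 2-chlorophenyl member's reaction energy is the lower of the two, by 4.3 kcal/mol.

The difference, the 2-chlorophenyl member's reaction energy less the 3-chlorophenyl member's, is itself a reaction energy: that of a formal exchange, the 2-chlorophenyl member's reaction run forwards and the 3-chlorophenyl member's run backwards.

Putting B3LYP-D3(BJ)/def2-TZVP in place of B3LYP-D3(BJ)/def2-SVP shifts the 3-chlorophenyl member's reaction energy by -0.5 kcal/mol and the 2-chlorophenyl member's by -0.3 kcal/mol; the difference between the two changes by 0.2 kcal/mol, from -4.5 kcal/mol to -4.3 kcal/mol.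

For 271 pairs from 249 reactions of the class, one reaction energy shifts by 0.5 kcal/mol and a pair's difference by 0.4 kcal/mol (median sizes); in eight pairs out of ten the difference changes by 1.0 kcal/mol at most; a lower member can be named at B3LYP-D3(BJ)/def2-SVP in 198 pairs: at B3LYP-D3(BJ)/def2-TZVP the same member is lower in 187, the other in none, and the call is too close in 11; that count includes this pair.

Given a further pair from this class, the difference at B3LYP-D3(BJ)/def2-SVP is kept as the estimate at B3LYP-D3(BJ)/def2-TZVP, with 1.0 kcal/mol either way covering eight cases out of ten; the ranking is kept in 187 of 198 ranked pairs; one reaction energy alone shifts by 0.5 kcal/mol in the median, more than the 0.4 kcal/mol of a difference but short of double; the 1.0 kcal/mol reflects how the differences scatter, not how accurate either level is.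

In this pair the difference changes by 0.2 kcal/mol, within the rule's 1.0 kcal/mol; the 2-chlorophenyl member stays the lower member, at B3LYP-D3(BJ)/def2-SVP and at B3LYP-D3(BJ)/def2-TZVP.

How often such an estimate holds was counted on some computed cases of the class; for further cases it may hold less often.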